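Look at what the forecaster had to go on. It could see the two reactants, `O=[C:6]=[N:3]C(O)O` and `[CH4:8]`, the product `O=[C:6]([NH:3]C(O)O)[CH3:8]`, and the list of bonds that change. It saw no geometry of the saddle point and no energy. You are in the same position for a moment, so read the structures with me.

Which bonds change? C8-C6 forms and N3-H8 forms, while C8-H8 breaks. The reacting atoms C8, H8, N3 and C6 make up a ring of four atoms at the transition state. The product side is one molecule, with the methyl group on C6 and the former H8 on N3.

How did the forecaster get from there to a barrier? The forecaster reasoned that methane offers nothing to help: no directing group, no polarisation, and a hydrogen that it judged poorly acidic. It expected H8 to be handed over as a nearly neutral atom within the tight four-atom arrangement. The forecaster thought that the dihydroxymethyl group on N3 would do little for the barrier, while it expected the carbonyl oxygen to make C6 a reasonable electrophile. The forecaster concluded that the geometric demand of the four-atom ring should outweigh that help and that the barrier should be very high.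

And the geometry? The forecaster pictured the new carbon-carbon bond as roughly half made at the saddle point and guessed its length from that. It expected H8 to be in transit between C8 and N3, and it guessed the distance to N3 accordingly. On the look of the transition state, the forecaster reasoned that an energy-releasing reaction would pull it one way and the intrinsic cost of the ring the other, so it expected a central one.

The saddle point and the energies are the RGD1 data set's: electronic energies at B3LYP-D3/TZVP in the gas phase, each side as the set optimised it, each molecule on its own. The set assigned the saddle point to this reaction with a trained classifier and reports no path followed from it at a DFT level. Bond orders (Wiberg, IAO basis) and IAO charges are ours, at B3LYP-D3(BJ)/def2-SVP on the set's geometries.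

Begin with the carbon-carbon contact. The optimised saddle point has a C8-C6 distance of 1.93 Å at the transition state. On that length, the forecast of 2.15 Å for C8-C6 is 0.22 Å longer than the calculated value.

Where does H8 sit? The structure shows an N3-H8 distance of 1.36 Å. The forecast of 1.45 Å for N3-H8 is 0.09 Å longer than the calculated value and counts as a hit. On the other side of the hydrogen you find a C8-H8 distance of 1.35 Å.

Lengths are one view of the ring; bond orders are another. For the bond being made to carbon the analysis returns a bond order of 0.46 for C8-C6, and for the two bonds to hydrogen it returns a bond order of 0.35 for N3-H8 and a bond order of 0.36 for C8-H8. The fourth edge of the ring, N3-C6, is drawn double in the reactant and single in the product, so it drops to a single bond. At the saddle point it carries a bond order of 1.51 for N3-C6 at the transition state.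

How far has each bond come? Expressed as shares: C8-C6 has made 47% of its change in bond order, N3-H8 has made 39% of its change in bond order, and C8-H8 has made 63% of its change in bond order. For the two bonds to hydrogen, at the transition state, N3-H8 is less advanced than C8-H8. You can also note that on average the three forming and breaking bonds stand at 49% of their change in bond order at the transition state, and the ring as a whole has a synchronicity of 0.86 at the transition state. As for where the saddle point lies between the two sides, the blind forecast that the transition state would be central holds: this is a central transition state.

Now the energies. What does the reaction give back? The two sides differ by a reaction energy that comes to -17.4 kcal/mol. For the way back, the amide faces a reverse barrier of 87.7 kcal/mol above the product. And how high is the forward climb? The calculation finds a barrier above the separate reactants that comes to 70.3 kcal/mol. Set against that number, the blind forecast of 60.0 kcal/mol for the barrier lies 10.3 kcal/mol under the calculated value.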